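`C[N-:9][N+:4]#[C:6]c1c(F)c(F)c(F)c(F)c1F.C[N:1]=[CH2:3]`

Student: What happens, bond by bond, when these two molecules meet?

Tutor: Begin with the ring of five atoms in which the bonds change: N9, N4, C6, N1 and C3. The reaction as drawn is `C[N-:9][N+:4]#[C:6]c1c(F)c(F)c(F)c(F)c1F.C[N:1]=[CH2:3]>>C[N:9]1[N:4]=[C:6](c2c(F)c(F)c(F)c(F)c2F)[N:1](C)[CH2:3]1`. As drawn, from left to right, this step is a 1,3-dipolar cycloaddition of a nitrile imine to an imine. Partner A is `C[N-:9][N+:4]#[C:6]c1c(F)c(F)c(F)c(F)c1F`, which bears N4, C6 and N9, and partner B is `[CH2:3]=[N:1]C`, which bears N1 and C3.

Now read the drawing. Two bonds form, C6-N1 and N9-C3, and these close the ring. N1-C3 drops to a single bond, and C6-N4 drops to a double bond. Next, look at what sits on the reacting atoms. C6 carries a benzene ring with five fluorine atoms, N4 stands between C6 and N9, and N9 and N1 each carry a methyl group. C3 is a methylene end.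

A word on terms: by bond order is meant the Wiberg bond order in the IAO basis, by charge the IAO charge, at B3LYP-D3(BJ)/def2-SVP. So the questions are these. Do the two new bonds form at the same pace, or does one of them come further by the transition state? Which partner gives electrons? What does it cost to bend each partner into shape? How high is the climb, and where does the step end?

Take the saddle point, which has a single imaginary frequency of 258i cm-1. Its geometry has 2.07 Å for C6-N1 and 2.58 Å for N9-C3 at the transition state. In terms of bonding, the bond order of C6-N1 at the transition state, 0.31, is larger than that of N9-C3, 0.12. The two bonds drawn as multiple have a bond order of 1.87 for C6-N4 at the transition state and a bond order of 1.81 for N1-C3. At the transition state, C6-N1 is further along than N9-C3, and on average the two forming bonds stand at 20% of their change in bond order at the transition state. As for its place on the path, this is an early transition state.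

On the electrons, the frontier orbitals of the two partners pair up in two ways: the gap from the HOMO of partner B to the LUMO of partner A at B3LYP-D3(BJ)/def2-SVP, 4.8 eV, is smaller than the gap from the HOMO of partner A to the LUMO of partner B at B3LYP-D3(BJ)/def2-SVP, 6.2 eV.

Energies come next, and here the level is ωB97M-V/def2-TZVP//B3LYP-D3(BJ)/def2-SVP in the gas phase, energies are told in electronic energy and a barrier is measured from the complex of the two partners, save where something else is named. For the cost of bending, the electronic distortion energy of partner B at B3LYP-D3(BJ)/def2-SVP in the gas phase, 0.5 kcal/mol, is smaller than that of partner A, 11.3 kcal/mol. Set against that cost, the calculation has an electronic interaction energy of -12.3 kcal/mol between the two distorted partners at the transition state at B3LYP-D3(BJ)/def2-SVP in the gas phase.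

The climb itself comes out as a barrier of 8.5 kcal/mol above the complex of the two partners, in electronic energy at ωB97M-V/def2-TZVP//B3LYP-D3(BJ)/def2-SVP in the gas phase. The step ends with a reaction energy of -60.7 kcal/mol between the minima at the two ends of the path, in electronic energy at ωB97M-V/def2-TZVP//B3LYP-D3(BJ)/def2-SVP in the gas phase.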